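`C[C@:4]1(c2cccc(C#N)c2)[CH2:2][C:7](=O)[O:1]1`

C4 carries a methyl group and a phenyl ring with a cyano group meta to C4, and it is bonded to the ring oxygen O1 and to the ring methylene C2; next to C2 stands the carbonyl carbon C7, which closes the four-membered ring through O1 and also bears a carbonyl oxygen. The step as drawn is `C[C@:4]1(c2cccc(C#N)c2)[CH2:2][C:7](=O)[O:1]1>>C[C:4](c1cccc(C#N)c1)=[CH2:2].O=[C:7]=[O:1]`. As drawn, from left to right, this step is a loss of carbon dioxide from a beta-lactone ([2+2] cycloreversion to an alkene). The left side holds one molecule, the lactone `C[C@:4]1(c2cccc(C#N)c2)[CH2:2][C:7](=O)[O:1]1`, with C4 drawn as a stereocentre. The right side holds two, the alkene `[CH2:2]=[C:4](C)c1cccc(C#N)c1` and carbon dioxide `O=[C:7]=[O:1]`. The four ring atoms are divided between these products: C2 and C4 stand in the alkene, C7 and O1 in carbon dioxide. Two ring bonds break, C2-C7 and C4-O1, and the ring is gone. C2-C4 rises to a double bond. In the alkene, C2 is a methylene end and C4 bears no stereo mark. O1-C7 rises to a double bond as well, and C7 then has two oxygens, each joined to it by a double bond. Both new double bonds stand between atoms already joined by single bonds in the lactone. Reaction energies are differences between the separate, relaxed molecules of the two sides; the energies are electronic, in the gas phase; only the level of the energy changes: the geometries are those of B3LYP-D3(BJ)/def2-SVP. At B3LYP/def2-SVP this step's reaction energy is -13.0 kcal/mol; at B3LYP-D3(BJ)/def2-SVP it is -9.0 kcal/mol, a shift of +4.0 kcal/mol. In this class, with 172 steps counted, the same change of level shifts the reaction energy by +4.2 kcal/mol in the median, by +3.4 kcal/mol to +4.8 kcal/mol in eight of ten; this step, one of those counted, lies inside that span. For a further step in this class, the reaction energy at B3LYP-D3(BJ)/def2-SVP is estimated as the one at B3LYP/def2-SVP plus 4.2 kcal/mol, allowing 0.8 kcal/mol (how far the span above reaches from its median); it is the shift's spread that the margin measures: how near either level comes to the true value is another matter. Applied to this step, the rule turns -13.0 kcal/mol into -8.8 kcal/mol (plus 4.2 kcal/mol); at B3LYP-D3(BJ)/def2-SVP the calculation gives -9.0 kcal/mol; the difference, 0.2 kcal/mol, is inside the margin.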